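Take the bonds to be made and broken in `C[C:9](=O)[N:2](C)/[CH:5]=[C:7](\C)O>>C[C:9](=O)[C@H:5]1[C@:7](C)(O)[N:2]1C`. C9-C5 forms, N2-C7 forms and N2-C9 breaks, while C7-C5 drops to a single bond. Count them: two new bonds, one lost. What does that do to the molecule? In the reactant, N2 carries the carbonyl carbon C9, a methyl group and the alkene carbon C5, and C7, at the other end of the double bond, carries a methyl group and a hydroxyl group. In the product, C9 is bonded to C5, and N2, C5 and C7 close a ring of three atoms, with the methyl and hydroxyl groups still on C7.

And the transition state? At the saddle point the reacting atoms form a ring of four atoms. This saddle point, with the minima on both sides, was optimised at B3LYP-D3(BJ)/def2-SVP in the gas phase. Every other level in this case is a single point on those structures.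

You have two questions, then. How high is the barrier for this step at each level? And how far apart do the levels put that number? Let's take the differences first, then the barriers. What follows is electronic energy at B3LYP-D3(BJ)/def2-SVP in the gas phase wherever nothing else is named, with each barrier counted from the minimum at the reactant end of the path.

Start with the dispersion term. What does that term do to the barrier? At B3LYP-D3(BJ)/def2-SVP, in electronic energy, the D3(BJ) dispersion term moves the barrier, counted from the minimum at the reactant end of the path, by 0.2 kcal/mol, which counts as about the same. Now change both the functional and the basis set. What happens there? In electronic energy in the gas phase, the change from B3LYP-D3(BJ)/def2-SVP to M06-2X/def2-TZVP//B3LYP-D3(BJ)/def2-SVP lowers the barrier, counted from the minimum at the reactant end of the path, by 4.9 kcal/mol.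

Now you can have the barriers themselves, in the same order of levels. With the saddle point and the minima on both sides kept as optimised at B3LYP-D3(BJ)/def2-SVP, the barrier in electronic energy above the minimum at the reactant end of the path in the gas phase comes to 81.5 kcal/mol at B3LYP-D3(BJ)/def2-SVP, 81.7 kcal/mol at B3LYP/def2-SVP and 76.5 kcal/mol at M06-2X/def2-TZVP.

What about the step as a whole, from one end of the path to the other? The calculation at the geometry's own level gives a reaction energy of 27.5 kcal/mol in electronic energy between the minima at the two ends of the path at B3LYP-D3(BJ)/def2-SVP in the gas phase. Beside it stands a reaction energy of 26.9 kcal/mol in electronic energy between the minima at the two ends of the path at B3LYP/def2-SVP//B3LYP-D3(BJ)/def2-SVP in the gas phase. The last of the three is a reaction energy of 23.5 kcal/mol in electronic energy between the minima at the two ends of the path at M06-2X/def2-TZVP//B3LYP-D3(BJ)/def2-SVP in the gas phase.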